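What does it take to get from left to right in `O([C@@H]1[C@@]2(C)[C@H]([C@@]3(CO3)[CH2:3][C@@H:5]1[O:9][C:7](C)=[O:6])[C@H](OC(C)=O)[C@]13[C@@H](C)C(O[C@H]1[C@@H](Cl)C(=C)[C@H](O3)[C@@H](OC(C)=O)[C@@H]2OC(C)=O)=O)C(=O)C>>C1(=C)[C@H](Cl)[C@H]2[C@@]3([C@@H](C)C(O2)=O)[C@@H](OC(=O)C)[C@@H]2[C@@]([C@@H](OC(=O)C)[CH:5]=[CH:3][C@]42OC4)(C)[C@@H](OC(=O)C)[C@@H]([C@H]1O3)OC(C)=O.[O:9]=[C:7]([OH:6])C`? Read left to right, the step is a loss of acetic acid from an acetate. Let us read the board slowly. C5 carries an acetate through O9, and its neighbour C3 is a methylene carbon, with H3 as one of its two hydrogens. Two bonds break, C5-O9 and C3-H3, and one forms, O6-H3. O6 is the carbonyl oxygen of that same acetate, and C7 is its carbonyl carbon. In the product, C7-O6 becomes single, O9-C7 turns into a double bond, and C5-C3 becomes a double bond. What stands around the reacting carbons? The other neighbour of C5 bears a further acetate, and the other neighbour of C3 belongs to a three-membered ring containing oxygen.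

So we have some questions for the saddle point. How far apart are these atoms there? Is H3 nearer to O6 or to C3? What has become of the bonds within the acetate?

In the reactant we have a C5-O9 separation of 1.44 Å at the reactant end and C3-H3 measuring 1.09 Å at the reactant end of the path. The saddle point shows O6-H3 measuring 1.21 Å and C5-O9 at 1.88 Å and C3-H3 at 1.40 Å. In the acetic acid of the product we have O6-H3 at 0.99 Å in the path's last minimum.

Bond orders are of Wiberg's kind, computed with GFN2-xTB. Around H3 we find O6-H3 with a bond order of 0.45 at the saddle point and C3-H3 with a bond order of 0.37. At the other breaking bond there is C5-O9 with a bond order of 0.40. Within the acetate the calculation returns C7-O6 with a bond order of 1.41 and O9-C7 with a bond order of 1.47. Between the two ring carbons we read C5-C3 with a bond order of 1.36.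

Now back to our opening question: how high is the climb? Both geometries and energies are those of OrbMol v2, which is a neural network potential. The potential imitates ωB97M-V with def2-TZVPD. Electronic energies were corrected by a small network taught on similar steps at the potential's target DFT level. Numbers mean gas-phase free energy (low modes after Grimme, 1 atm and 298 K), counted from the minimum at the start of the path. The calculation puts this step at a 37.6 kcal/mol barrier. And where does the step finish? Here we arrive at a -1.6 kcal/mol reaction energy, between the minima at either end, where the products lie together as one complex. A single starting conformer stands behind the barrier. A hydrogen bond that is not drawn joins the former H3 to a bridging oxygen at the end. The correction enters the electronic energy only, and the thermal terms are the potential's own.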